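Take the drawing and read off which groups sit at the reacting atoms: `C=C(C)[CH2:8][NH:2][CH2:1][C:7](N)=O>>C=C(C)/[CH:8]=[NH+:2]\[CH2-:1].N[CH:7]=O`. In this step, as in every member of its class, a carbon-hydrogen bond forms, a carbon-carbon bond breaks, a carbon-hydrogen bond breaks and a carbon-nitrogen single bond becomes a double bond; the members are steps that start from one molecule, all from two public data sets and recomputed here. For the class it counts which bonds change and which of them share an atom, nothing else in the molecule; no member has more than 10 non-hydrogen atoms.

What is the starting molecule? It is an open chain with a secondary amine at its centre, and N2 bears one hydrogen. On one side of N2 stands C8, a methylene carbon that carries H8 and an isopropenyl group. On the other side stands C1, a methylene carbon whose neighbour C7 is the carbonyl carbon of a primary amide; C7 bears the oxygen and the amide nitrogen. Which bonds change? C8-H8 breaks, C7-H8 forms and C1-C7 breaks. What comes out? Two molecules. One is formamide, in which C7 now bears the former H8 where C1 stood. In the other, C8 is drawn with a double bond to N2, N2 carries a formal positive charge, and C1, now a methylene end, carries a formal negative charge.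

The two barriers are taken from the minimum at the reactant end of the path; one level serves throughout, B3LYP-D3(BJ)/def2-SVP in the gas phase, for geometries and harmonic frequencies too; in this class one molecule passes through the saddle point. A barrier with zero-point energy is the electronic barrier plus the change in the energy that vibrations retain at absolute zero. A correction of -4.0 kcal/mol leads from this step's barrier of 66.7 kcal/mol in electronic energy to 62.7 kcal/mol with zero-point energy. 69 steps counted for the class: a median correction of -5.8 kcal/mol, four in five between -6.5 kcal/mol and -4.4 kcal/mol; this step's correction lies over that range. To estimate a further step of this class, take 5.8 kcal/mol off its electronic barrier and expect to be within 1.4 kcal/mol, as for at least four in five counted steps. 66.7 kcal/mol less 5.8 kcal/mol leaves 60.9 kcal/mol; computed: 62.7 kcal/mol; the gap, 1.8 kcal/mol, lies outside the margin. B3LYP-D3(BJ)/def2-SVP puts this step's electronic barrier too low: on the same geometries ωB97M-V/def2-TZVP gives 74.7 kcal/mol.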